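`C[Si](C)(C)[C@H:7]1[CH:1]=[C:8](C(F)(F)F)[O:3]1>>C[Si](C)(C)/[CH:7]=[CH:1]/[C:8](C(F)(F)F)=[O:3]`

`CO[C@@H:7]1[CH:1]=[C:8](C(F)(F)F)[O:3]1>>CO/[CH:7]=[CH:1]/[C:8](C(F)(F)F)=[O:3]`

The pair shown is made of two reactions of a single class: from left to right as drawn, a four-electron ring opening of a 2H-oxete each time.

One group is changed between the two reactions: C7 carries trimethylsilyl in the trimethylsilyl member, attached through silicon, and methoxy in the methoxy member, attached through oxygen. On the left-hand side of each reaction stands a four-membered ring of O3, C7, C1 and C8, with a double bond between C1 and C8, a trifluoromethyl group on C8, and a hydrogen and the changed group on C7. On the right-hand side of each stands an open chain: the changed group on C7, then C1, then C8 as a ketone carbon bearing the trifluoromethyl group. The bond changes are the same for both members. O3-C7 breaks, so the ring opens. No pair of atoms that is unbonded on the left-hand side is bonded on the right-hand side. C1-C7 rises to a double bond. O3-C8 rises to a double bond. C8-C1 drops to a single bond. The changed group sits directly on C7 on both sides, an atom whose bonds change: on the left C7 is the ring carbon bonded to O3, and on the right it is the chain carbon double-bonded to C1.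

Which member has the lower, that is the more negative, reaction energy is said only for differences above 1.0 kcal/mol; either member's reaction energy is a difference between the reactant and the product, each at its lowest located minimum: right-hand side less left-hand side; at neither level is a structure relaxed again: reactants and products stand as optimised at B3LYP-D3(BJ)/def2-SVP; only the level changes; the reaction energies stay electronic and in the gas phase.

At M06-2X/def2-TZVP the trimethylsilyl member shows a reaction energy of -24.7 kcal/mol, the methoxy member one of -27.8 kcal/mol; the difference comes to 3.1 kcal/mol, and the lower value belongs to the methoxy member.

For the reaction energy at ωB97M-V/def2-TZVP the calculation returns -25.1 kcal/mol for the trimethylsilyl member and -27.5 kcal/mol for the methoxy member; the two differ by 2.4 kcal/mol, with the methoxy member the lower.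

Subtracting the trimethylsilyl member's reaction energy from the methoxy member's gives the energy of a formal exchange: the methoxy member's reaction forwards, the trimethylsilyl member's backwards.

On going from M06-2X/def2-TZVP to ωB97M-V/def2-TZVP the reaction energy of the trimethylsilyl member shifts by -0.4 kcal/mol, the one of the methoxy member by +0.3 kcal/mol; with its sign, the difference is -3.1 kcal/mol before and -2.4 kcal/mol after the change, 0.7 kcal/mol apart.

The count for this class covers 368 pairs built from 264 reactions: this change of level shifts a reaction energy by 0.3 kcal/mol and the difference within a pair by 0.4 kcal/mol, median sizes; in eight pairs out of ten the difference changes by at most 0.8 kcal/mol; 296 pairs can be ranked at M06-2X/def2-TZVP, and at ωB97M-V/def2-TZVP the ranking is unchanged in 280, reversed in none and lost, as too close, in 16; that count includes this pair.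

If the pair is a new one of this class, the difference at M06-2X/def2-TZVP is kept as the estimate at ωB97M-V/def2-TZVP, with 0.8 kcal/mol either way covering eight cases out of ten; the ranking is kept in 280 of 296 ranked pairs; here the difference is no steadier than a single reaction energy, whose median shift is 0.3 kcal/mol against 0.4 kcal/mol; what is measured is the change of level, not the error of either level.

For this pair the rule is off by 0.7 kcal/mol, a miss within the 0.8 kcal/mol that covers eight pairs in ten; at M06-2X/def2-TZVP as at ωB97M-V/def2-TZVP, the lower reaction energy belongs to the methoxy member.

How often such an estimate holds was counted on some computed cases of the class; for further cases it may hold less often.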